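The bonds that have to be made and broken are named by the atom labels in `C[C:1]#[CH:6].Cl[B:7](Cl)[Cl:2]>>C/[C:1](=[CH:6]/[B:7](Cl)Cl)[Cl:2]`. The step drawn here, read from left to right, is a haloboration of an alkyne, boron and the halogen adding to one side over four centres. C6-B7 and C1-Cl2 form, and B7-Cl2 breaks. Propyne is a terminal alkyne: C6 is its end carbon and bears one hydrogen, while C1 bears the methyl group. Boron trichloride has three chlorine atoms on B7, and Cl2 is the one that passes to C1. C6-C1, a triple bond in the alkyne, is a double bond in the product. In that product C1 bears the methyl group and Cl2, and C6 bears one hydrogen and B7, which now has two chlorine atoms. As drawn, B7 and Cl2 stand cis across the double bond, and B7 stands trans to the methyl group. A solvent model enters by single points alone, on the geometries optimised in the gas phase; each barrier stands above the separated molecules; one level serves throughout, B3LYP-D3(BJ)/def2-SVP, and the energies are electronic. From the gas phase to a conductor-like polarizable continuum model of acetonitrile this step's barrier goes from 9.3 kcal/mol to 3.0 kcal/mol, a shift of -6.3 kcal/mol with the change of medium. Among the steps counted for the class, 56 in all, this change of medium moves the barrier by -3.3 kcal/mol in the median; -5.6 kcal/mol to -1.0 kcal/mol covers eight of ten steps; this step is one of the counted; it lies below that span. If a further step of this class is in question, the estimate of the barrier in the conductor-like model of acetonitrile is the value in the gas phase less 3.3 kcal/mol, plus or minus 2.3 kcal/mol (so far does the span reach from its median); such a margin leaves the continuum model's own error aside; with 2.3 kcal/mol of margin on 3.3 kcal/mol, eight cases of ten share the sign of the shift, while its size runs from -5.6 kcal/mol to -1.0 kcal/mol. Carried out on this step, the rule gives 9.3 kcal/mol less 3.3 kcal/mol, that is 6.0 kcal/mol, while the conductor-like model of acetonitrile gives 3.0 kcal/mol, so that 3.0 kcal/mol lies between the two, outside the margin; with nothing taken off the gap would be 6.3 kcal/mol.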